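What can be said before any calculation? Start with what is drawn: `C[CH2:5][OH:6].COC[N:2]=[C:4](C)C>>C[CH:5]=[O:6].COC[NH:2][CH:4](C)C`. On the left, C5 bears a methyl group and H5, and the oxygen O6 on it bears H6. In the imine, C4 bears two methyl groups, and N2 bears a methoxymethyl group. As drawn, from left to right, this step is an uncatalysed transfer of two hydrogens from an alcohol to an imine. Two bonds form, H5-C4 and H6-N2. Two bonds break, H5-C5 and O6-H6. C5-O6 rises to a double bond, and C4-N2 drops to a single bond.

What has to be pinned down next? How high does the saddle point between these two sides lie? And what exactly is meant when one number is called the barrier: which kind of energy, counted from which zero, and from which method?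

Every barrier needs its terms stated. The setting, unless another is named: electronic energy, ωB97M-V/def2-TZVP//B3LYP-D3(BJ)/def2-SVP, the gas phase, with a barrier measured from the separated molecules. On those terms, the calculation finds a 27.0 kcal/mol barrier in electronic energy above the separated molecules at ωB97M-V/def2-TZVP//B3LYP-D3(BJ)/def2-SVP in the gas phase.

Is that the whole answer? Bare electronic energy leaves the vibrations out, and the next question is what they do to the number. With zero-point energy included, the saddle point stands at a 26.3 kcal/mol barrier in electronic energy with zero-point energy above the separated molecules at ωB97M-V/def2-TZVP//B3LYP-D3(BJ)/def2-SVP in the gas phase.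

The enthalpy of activation is the heat taken up at constant pressure in going from the reactants to the saddle point, with zero-point and thermal vibrational energy included. For this step, the computed figure is a 25.2 kcal/mol barrier in enthalpy above the separated molecules at ωB97M-V/def2-TZVP//B3LYP-D3(BJ)/def2-SVP in the gas phase.

And what of free energy? The harmonic treatment yields a 39.8 kcal/mol barrier in free energy (harmonic, 1 atm) above the separated molecules at ωB97M-V/def2-TZVP//B3LYP-D3(BJ)/def2-SVP in the gas phase. The soft vibrations deserve a separate check, and with them handled differently the result is a 39.8 kcal/mol barrier in free energy (low modes after Grimme, 1 atm) above the separated molecules at ωB97M-V/def2-TZVP//B3LYP-D3(BJ)/def2-SVP in the gas phase.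

Which standard state is meant? The other choice, with harmonic vibrations, brings a 37.9 kcal/mol barrier in free energy (harmonic, 1 M) above the separated molecules at ωB97M-V/def2-TZVP//B3LYP-D3(BJ)/def2-SVP in the gas phase. With the low modes after Grimme, that same choice brings a 37.9 kcal/mol barrier in free energy (low modes after Grimme, 1 M) above the separated molecules at ωB97M-V/def2-TZVP//B3LYP-D3(BJ)/def2-SVP in the gas phase.

One question remains open: what happens when the structures stay put and only the method of the energy changes? Keeping the structures of the saddle point and of the minima on both sides as B3LYP-D3(BJ)/def2-SVP gave them, the barrier in electronic energy above the separated molecules in the gas phase is 14.9 kcal/mol at B3LYP-D3(BJ)/def2-SVP, 17.0 kcal/mol at B3LYP-D3(BJ)/6-31G(d), 14.3 kcal/mol at PBE0-D3(BJ)/def2-SVP and 27.0 kcal/mol at ωB97M-V/def2-TZVP. Against the geometry's own level, from B3LYP-D3(BJ)/def2-SVP to B3LYP-D3(BJ)/6-31G(d)//B3LYP-D3(BJ)/def2-SVP the barrier, counted from the separated molecules, rises by 2.1 kcal/mol; both barriers are in electronic energy in the gas phase. Beside that, from B3LYP-D3(BJ)/def2-SVP to PBE0-D3(BJ)/def2-SVP//B3LYP-D3(BJ)/def2-SVP the barrier, counted from the separated molecules, moves by 0.6 kcal/mol: the two values count as about the same; both barriers are in electronic energy in the gas phase.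

Where does the step lead?

The step has a 0.9 kcal/mol reaction energy in electronic energy between the minima at the two ends of the path at B3LYP-D3(BJ)/def2-SVP in the gas phase.

The step shows a -0.7 kcal/mol reaction energy in electronic energy between the minima at the two ends of the path at ωB97M-V/def2-TZVP//B3LYP-D3(BJ)/def2-SVP in the gas phase.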